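`C=CC[N+:3](=[CH2:2])[O-:8].COC(=O)O[CH:9]=[CH2:7]>>C=CC[N:3]1[CH2:2][C@@H:9](OC(=O)OC)[CH2:7][O:8]1`

`C=CC[N+:3](=[CH2:2])[O-:8].C1CC1[CH:9]=[CH2:7]>>C=CC[N:3]1[CH2:2][C@H:9](C2CC2)[CH2:7][O:8]1`

The two reactions shown share their class: either one, taken from left to right as drawn, is a 1,3-dipolar cycloaddition of a nitrone to an alkene.

The single change: the group on C9 is methoxycarbonyloxy in the methoxycarbonyloxy member and cyclopropyl in the cyclopropyl member. Left-hand side, both members: the same nitrone, with C2 double-bonded to N3, O8 attached to N3, a formal positive charge on N3 and a formal negative charge on O8; beside it an alkene, C9 double-bonded to C7, with C7 as a methylene end. Right-hand side, both members: one neutral molecule, a five-membered ring running N3, C2, C9, C7, O8 and closed by the bond from O8 back to N3. New on the right: C2-C9 and O8-C7, two bonds the left-hand side lacks. C2-N3 drops to a single bond, C9-C7 drops to a single bond, and the formal charges on N3 and O8 are gone. Now the group's place. In the methoxycarbonyloxy member it is joined to C9 through an oxygen; in the cyclopropyl member, through a ring carbon. On the left it stands directly on C9, an alkene carbon whose bonds change. On the right it stands on that same atom, now a ring carbon bonded to C2 and C7.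

One definition serves both members: right-hand side less left-hand side, taken between the separate, relaxed molecules of the two sides; a difference of 1.0 kcal/mol or less is too close to call; above that, the lower reaction energy is the more negative or less positive one; the reaction energies compared come from the single level B3LYP-D3(BJ)/def2-SVP, for the gas phase; structures are not part of the comparison: reactants and products are those of B3LYP-D3(BJ)/def2-SVP, and so are the harmonic frequencies; each free energy is that of ideal gases at 1 atm and 298.15 K; a product that is one molecule has less free motion than the two reactants had, and only the free energy counts that loss of entropy. For the reaction energy in electronic energy the calculation returns -33.0 kcal/mol for the methoxycarbonyloxy member and -29.3 kcal/mol for the cyclopropyl member: a difference of 3.7 kcal/mol, and the methoxycarbonyloxy member lies lower. In free energy, -14.6 kcal/mol is computed as the reaction energy of the methoxycarbonyloxy member, -11.7 kcal/mol as that of the cyclopropyl member; the methoxycarbonyloxy member's reaction energy is the lower of the two, by 2.9 kcal/mol. The difference, the cyclopropyl member's reaction energy less the methoxycarbonyloxy member's, is itself a reaction energy: that of a formal exchange, the cyclopropyl member's reaction run forwards and the methoxycarbonyloxy member's run backwards. Between electronic energy and free energy the shifts in reaction energy are +18.4 kcal/mol for the methoxycarbonyloxy member, +17.6 kcal/mol for the cyclopropyl member; the difference was +3.7 kcal/mol and becomes +2.9 kcal/mol: a change of 0.8 kcal/mol. The count for this class covers 286 pairs built from 353 reactions: a pair's difference changes by a median of 0.5 kcal/mol, against 17.5 kcal/mol for a reaction energy alone, both as sizes; in eight pairs out of ten the change is 1.0 kcal/mol or less; 195 pairs can be ranked in electronic energy, and in free energy the ranking is unchanged in 174, reversed in none and lost, as too close, in 21; that count includes this pair. Looking ahead to the next pair of this class, the difference in electronic energy serves as the estimate in free energy, to within 1.0 kcal/mol eight times out of ten; the lower member stays the lower in 174 of 195 pairs that can be ranked; single reaction energies are shifted at least twice as much, 17.5 kcal/mol against 0.5 kcal/mol in the median; agreement between the two settings is counted; the accuracy of the harmonic treatment is a separate matter. This pair: a change of 0.8 kcal/mol in the difference, within the 1.0 kcal/mol that covers eight pairs in ten; and the methoxycarbonyloxy member keeps the lower reaction energy from electronic energy to free energy.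

How often such an estimate holds was counted on some computed cases of the class; for further cases it may hold less often.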